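`CO[c:4]1[cH:6][cH:9]o[cH:7]1.COC(=O)[CH:2]=[O:3]`

Notes to self on the ring where the bonds change. At the saddle point the reacting atoms C9, C6, C4, C7, O3 and C2 form a ring of six atoms, and the approach is exo, with the aldehyde partner s-trans. The whole step is `CO[c:4]1[cH:6][cH:9]o[cH:7]1.COC(=O)[CH:2]=[O:3]>>COC(=O)[C@@H:2]1[C@@H:9]2O[C@@H:7]([C:4](OC)=[CH:6]2)[O:3]1`.

Reading the drawn structures: the furan `CO[c:4]1[cH:6][cH:9]o[cH:7]1` carries a methoxy group on C4, and its two carbons next to the ring oxygen are C9 and C7. The glyoxylate `COC(=O)[CH:2]=[O:3]` brings the aldehyde pair C2 and O3, with the ester group attached to C2. Two bonds form: C9-C2 is a new bond between carbons, and C7-O3 is a new bond from carbon to the aldehyde oxygen. Inside the furan, C9-C6 drops to a single bond and C4-C7 drops to a single bond. C6-C4 rises to a double bond. In the aldehyde, C2-O3 drops to a single bond. The product `COC(=O)[C@H:2]1[O:3][C@H:7]2O[C@@H:9]1[CH:6]=[C:4]2OC` is a bicycle in which the old furan oxygen still bridges C9 and C7, and the methoxy group now stands on the alkene carbon C4.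

The saddle point and the minima on both sides were optimised at B3LYP-D3(BJ)/def2-SVP in the gas phase. The other levels are single points on those structures.

Questions to keep open while reading on. How high is the barrier at the level of the optimisation? What does each other level give for the same step? Which way, and by how much, does each one differ from the geometry's own level? And what about the reaction energy?

Convention for everything below: barriers are counted from the separated molecules; unless something else is named they are given in electronic energy, in the gas phase, at B3LYP-D3(BJ)/def2-SVP.

Barriers, one level after another. The geometry's own level yields a 15.7 kcal/mol barrier in electronic energy above the separated molecules at B3LYP-D3(BJ)/def2-SVP in the gas phase. Next I note a 22.2 kcal/mol barrier in electronic energy above the separated molecules at B3LYP/def2-SVP//B3LYP-D3(BJ)/def2-SVP in the gas phase. Then comes an 11.4 kcal/mol barrier in electronic energy above the separated molecules at PBE0-D3(BJ)/def2-SVP//B3LYP-D3(BJ)/def2-SVP in the gas phase. The fourth entry is a 13.3 kcal/mol barrier in electronic energy above the separated molecules at PBE0-D3(BJ)/def2-TZVP//B3LYP-D3(BJ)/def2-SVP in the gas phase.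

Reaction energies, same order of levels. For the optimisation level the calculation finds a reaction energy of -4.3 kcal/mol in electronic energy between the separate, relaxed molecules of the two sides at B3LYP-D3(BJ)/def2-SVP in the gas phase. The second entry is a reaction energy of 1.7 kcal/mol in electronic energy between the separate, relaxed molecules of the two sides at B3LYP/def2-SVP//B3LYP-D3(BJ)/def2-SVP in the gas phase. After that stands a reaction energy of -12.9 kcal/mol in electronic energy between the separate, relaxed molecules of the two sides at PBE0-D3(BJ)/def2-SVP//B3LYP-D3(BJ)/def2-SVP in the gas phase. The fourth one is a reaction energy of -10.5 kcal/mol in electronic energy between the separate, relaxed molecules of the two sides at PBE0-D3(BJ)/def2-TZVP//B3LYP-D3(BJ)/def2-SVP in the gas phase.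

Now the shifts of the barrier against the geometry's own level, again in that order. In electronic energy in the gas phase, the change from B3LYP-D3(BJ)/def2-SVP to B3LYP/def2-SVP//B3LYP-D3(BJ)/def2-SVP raises the barrier, counted from the separated molecules, by 6.5 kcal/mol. In electronic energy in the gas phase, the change from B3LYP-D3(BJ)/def2-SVP to PBE0-D3(BJ)/def2-SVP//B3LYP-D3(BJ)/def2-SVP lowers the barrier, counted from the separated molecules, by 4.3 kcal/mol. In electronic energy in the gas phase, the change from B3LYP-D3(BJ)/def2-SVP to PBE0-D3(BJ)/def2-TZVP//B3LYP-D3(BJ)/def2-SVP lowers the barrier, counted from the separated molecules, by 2.4 kcal/mol.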